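Bonds to make and break, read off `C[N:4](C)[C:2](=[O:7])[C:3](O)=[CH2:9]>>C[N:4](C)[CH2:9][C:3](O)=[C:2]=[O:7]`: N4-C9 forms and N4-C2 breaks. This step is classed by the bonds that change in it: a carbon-nitrogen bond forms, a carbon-nitrogen bond breaks, a carbon-carbon single bond becomes a double bond and a carbon-carbon double bond becomes a single bond; the other members are steps that start from one molecule, taken from two public data sets and computed anew, that share this pattern. Of a structure only the changing bonds, and which of them have an atom in common, decide on membership; 9 non-hydrogen atoms is the largest member's size.

Reactant first: one molecule, an amide built on a three-carbon backbone. C2 is the carbonyl carbon, with a double bond to O7 and single bonds to N4 and C3. N4 is the amide nitrogen and bears two methyl groups besides C2. C3 bears a hydroxyl group and has a double bond to C9. C9 is a terminal methylene carbon with two hydrogens. Note for later: two carbons, C2 and C3, lie between N4 and C9 in the drawing, so the nitrogen's new partner is the far end of the backbone. In the same step, C3-C9 drops to a single bond and C2-C3 rises to a double bond. New in the product is a ketene unit: C2 has double bonds to both C3 and O7 and bears nothing else. C9 is now a methylene carbon between C3 and N4, and N4 is an amine nitrogen. At the saddle point, N4, C2, C3 and C9 form a ring of four atoms, with O7 outside it.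

Measured from the minimum at the reactant end of the path, the two barriers share one level, B3LYP-D3(BJ)/def2-SVP in the gas phase, which also gave geometries and harmonic frequencies; in this class one molecule passes through the saddle point. The zero-point energy is the vibrational energy left at absolute zero; the saddle point's share less the starting point's is added to the electronic barrier. In electronic energy the barrier is 66.5 kcal/mol, with zero-point energy 64.6 kcal/mol: this step's correction comes to -1.9 kcal/mol. 165 of this class's steps give a median correction of -1.8 kcal/mol; their middle four fifths span -2.9 kcal/mol to -1.1 kcal/mol; the step told here lies inside that range. The rule to carry over: electronic barrier less 1.8 kcal/mol gives the barrier with zero-point energy, within 1.1 kcal/mol for at least four in five counted steps. Tried on this step: 66.5 kcal/mol with 1.8 kcal/mol taken off comes to 64.7 kcal/mol; the calculation gives 64.6 kcal/mol: 0.1 kcal/mol off, inside the margin.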